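Here is the step I am stuck on, `c1c[n:7]c2nc([nH]c2c1)-c1c2ccccc2nc(c1)-c1ccc(F)cc1.[CH2:8](c1ccc(cc1)F)[Br:9]>>c1cc(ccc1F)-c1cc(c2c(n1)cccc2)-c1nc2[n+:7](cccc2[nH]1)[CH2:8]c1ccc(F)cc1.[Br-:9]`: which bonds change, and what does the saddle point look like?

Let us read the drawing together. One bond forms, N7-C8, and one bond breaks, C8-Br9. Now look at the atoms that carry them. N7 is a ring nitrogen of the six-membered ring in the fused pair of rings of the substrate. It bears no hydrogen, and one of its neighbours is a ring-fusion carbon, which also bonds to a nitrogen of the five-membered ring. C8 is the methylene carbon of the fluorobenzyl bromide: it holds two hydrogens, the fluorophenyl ring and Br9. Both reactants are neutral as drawn. In the products, N7 carries a formal positive charge and Br9 stands alone as bromide.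

As drawn, the step is a substitution of halide by a pyridine-type nitrogen.

That leaves some open questions. How long are the two bonds at the transition state? How far has each one changed there? Which partner gives up electrons? And how high does the barrier lie?

For comparison, take the two outer pictures, with C8-Br9 of length 1.97 Å in the path's first minimum and N7-C8 measuring 1.48 Å at the product end. Between them stands the saddle point, and the computed structure shows N7-C8 of length 1.91 Å and C8-Br9 at 2.62 Å in the transition state. How do the three reacting atoms stand to one another in that structure? They make an angle N7-C8-Br9 of 163° at the saddle.

Lengths alone leave the extent of bonding open, and here GFN2-xTB gave both the charges and the Wiberg bond orders. The same structure carries an N7-C8 bond order of 0.43 in the transition structure and a C8-Br9 bond order of 0.38.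

On your question of electrons, the substrate has given up charge at the transition state, and the fluorobenzyl bromide has taken up charge at the saddle point.

Now for the energy.

The neural network potential OrbMol v2 gave both geometries and energies.

One word on terms: gas-phase free energy (Grimme's treatment of low modes, at 298 K and 1 atm) is meant, measured from the separated molecules, except where stated.

For this step the calculation shows a barrier of 37.6 kcal/mol. The path started from one starting conformer. The potential imitates ωB97M-V in def2-TZVPD.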